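In `O=[N+]([O-])c1cccc([C:4]#[N+:8][O-:6])c1` the carbon C4 carries a benzene ring, and that ring bears a nitro group meta to the ring carbon joined to C4; C4 is bonded to N8, and N8 to O6, with a positive formal charge on N8 and a negative one on O6. In `COC(=O)[C:9]#[C:2]C(F)(F)F` the carbon C9 carries a methyl ester group and the carbon C2 carries a trifluoromethyl group, and a triple bond joins C9 and C2, neither of which bears a hydrogen. The reaction as drawn is `O=[N+]([O-])c1cccc([C:4]#[N+:8][O-:6])c1.COC(=O)[C:9]#[C:2]C(F)(F)F>>COC(=O)[c:9]1[c:4](-c2cccc([N+](=O)[O-])c2)[n:8][o:6][c:2]1C(F)(F)F`. The step drawn here, read from left to right, is a 1,3-dipolar cycloaddition of a nitrile oxide to an alkyne.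

Two bonds form between the two molecules. C4-C9 joins the nitrile oxide carbon to the alkyne carbon that bears the ester group, and O6-C2 joins the nitrile oxide oxygen to the alkyne carbon that bears the trifluoromethyl group. C4-N8, a triple bond in the nitrile oxide, drops to a double bond in the drawn product. C9-C2, the triple bond of the alkyne, also drops to a double bond there. At the saddle point the reacting atoms form a ring of five atoms. The nitro group, the ester group and the trifluoromethyl group take no part in the bond changes as drawn. The product holds a new ring made up of C9, C4, N8, O6 and C2, in which C4 bears the nitrophenyl group, C9 the ester group and C2 the trifluoromethyl group, while N8 and O6 carry neither a substituent nor a formal charge.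

Counted from the separated molecules: electronic energies, gas phase, geometries from B3LYP-D3(BJ)/def2-SVP throughout. 3.8 kcal/mol at B3LYP-D3(BJ)/def2-SVP, 7.8 kcal/mol at ωB97M-V/def2-TZVP: this step's barrier moves by +4.0 kcal/mol between the two. In its class, 111 steps computed alike, the same change comes to +4.4 kcal/mol in the median and to between +3.4 kcal/mol and +6.1 kcal/mol in eight of ten: this step lies inside that span. What to allow for on a next step of this class computed alike: 1.7 kcal/mol around the barrier at B3LYP-D3(BJ)/def2-SVP with the class's median added, as in eight of ten or more of these steps. On this step itself 3.8 kcal/mol with the median added gives 8.2 kcal/mol, 0.4 kcal/mol from the 7.8 kcal/mol at ωB97M-V/def2-TZVP: within that allowance; without the median added the miss is 4.0 kcal/mol; this step is one of the 111 steps counted.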